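`FC(F)(F)[C:4]1=[C:2](C(F)(F)F)[C@:8]2(C3OCCO3)O[C@H:6]1[CH:3]=[CH:1]2`

Study note, for later. Start with what sits on the reacting atoms. C8 is a bridgehead carbon with no hydrogen: it carries a five-membered ring with two oxygens, attached through the ring carbon between those oxygens, and it is also bonded to the bridging oxygen, to C1 and to C2. C6 is the other bridgehead and bears one hydrogen; the same oxygen links it to C8, and its two carbon neighbours are C3 and C4. C2 and C4 share a double bond, and each of them carries a trifluoromethyl group. C1 and C3 share the other double bond, and each of them bears one hydrogen.

The reaction as drawn: `FC(F)(F)[C:4]1=[C:2](C(F)(F)F)[C@:8]2(C3OCCO3)O[C@H:6]1[CH:3]=[CH:1]2>>FC(F)(F)[C:4]#[C:2]C(F)(F)F.C1COC([c:8]2o[cH:6][cH:3][cH:1]2)O1`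

Read the reactant's rings off the drawing. The carbons C8, C2, C4, C6, C3 and C1 make a six-membered ring, and the oxygen bridges it between C8 and C6. That bridge divides the bicycle into two five-membered rings, each containing the oxygen.

One molecule goes in and two come out. C8-C2 and C6-C4 break in the same step, and this cuts the C2 and C4 unit out of the bicycle. That unit leaves as an alkyne with a trifluoromethyl group at each end. What stays behind is the five-membered ring of C8, C1, C3, C6 and the bridging oxygen, which is now a furan. The oxygen stays on both bridgeheads and becomes the ring oxygen of the furan. The acetal ring rides along on C8, which ends up as the furan carbon next to the oxygen. Bookkeeping for the drawn bonds: the left side has two carbon-carbon double bonds, and the right side has one triple bond and two ring double bonds.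

How high is the barrier to this split?

Energies are electronic, at B3LYP-D3(BJ)/def2-SVP; the barrier is counted from the minimum at the reactant end of the path; each number in a solvent rests on single points at the gas-phase geometries and is set against the gas phase; 0.5 kcal/mol or less counts as about the same.

The calculation gives a barrier of 34.3 kcal/mol in the gas phase for splitting the bicycle into alkyne and furan.

For acetonitrile, the conductor-like model lowers the barrier by 0.4 kcal/mol; SMD raises it by 0.1 kcal/mol: both count as about the same as in the gas phase.

For toluene, the conductor-like model lowers the barrier by 0.2 kcal/mol; SMD raises it by 0.1 kcal/mol: both count as about the same as in the gas phase.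

Between the two solvents in the conductor-like model the barrier differs by 0.2 kcal/mol, which counts as about the same.

By charge is meant the IAO charge.

The labelled atoms are the carbons C1, C2, C3, C4, C6 and C8 as drawn: C8-C2 and C6-C4 break, C4-C2 rises to a triple bond, C8-C1 and C3-C6 rise to double bonds, and C1-C3 drops to a single bond.

At the transition state the labelled atoms bear about as much charge, signs aside, as at the reactant end of the path.

Of every 100 steps computed alike whose labelled atoms bear about as much charge, signs aside, at the transition state, acetonitrile in the conductor-like model lowers the barrier in 46, leaves it about the same in 36 and raises it in 18: this step is one of the 36 with about the same barrier; in SMD acetonitrile leaves this step's barrier about the same.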